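The forecaster could see the structures, the bonds that change, the level and the medium, and it saw no number from the calculation. The step as drawn: `C[CH:1]([CH3:9])[S@+:8](C)[CH-:2]c1ccco1>>C[CH:1]=[CH2:9].C[S:8][CH2:2]c1ccco1`. The step drawn here, read from left to right, is an alpha',beta elimination of a free sulfonium ylide over five centres, the ylide carbon taking the beta hydrogen, giving an alkene and a sulfide.

Reading the drawing: S8 carries three carbon groups, namely a methyl group, the isopropyl group through its central carbon C1, and C2. C2 also bears the furan ring. The formal charges are plus on S8 and minus on C2. C9 is one of the two methyl carbons of the isopropyl group, and H9 is a hydrogen on C9. H9-C2 forms, while H9-C9 and C1-S8 break, and C9-C1 gains double-bond character. C1 and C9 end up in the alkene `[CH2:9]=[CH:1]C`, and C2 with H9 ends up in the sulfide `CSCc1ccco1`.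

The forecaster reasoned that the furan ring on C2 would spread out the negative charge and make C2 a weaker base, so that taking H9 should cost somewhat more. Against that, the forecaster argued that sulfur should be an excellent leaving group and that the methyl group should help the emerging double bond. Going from an ylide to two neutral molecules should be strongly exothermic, and that would pull the transition state toward the reactant side of the hydrogen transfer. The forecaster thought the geometry of the transfer would still keep H9 roughly shared between C2 and C9, with H9-C9 slightly shorter than H9-C2. The forecaster concluded that the barrier should sit at one firm figure and that the transition state would be central.

Now the calculation. The saddle point carries a single imaginary frequency of 483i cm-1, and the path has a single stage.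

For the energies, unless something else is named, barriers are counted from the reactant at its lowest located minimum and given in electronic energy, in the gas phase, at ωB97M-V/def2-TZVP//B3LYP-D3(BJ)/def2-SVP. For the step as a whole the calculation places a reaction energy of -18.5 kcal/mol in electronic energy between the separate, relaxed molecules of the two sides at ωB97M-V/def2-TZVP//B3LYP-D3(BJ)/def2-SVP in the gas phase. The reactant has to get past a 24.9 kcal/mol barrier in electronic energy above the reactant at its lowest located minimum at ωB97M-V/def2-TZVP//B3LYP-D3(BJ)/def2-SVP in the gas phase. The blind forecast of 24.0 kcal/mol for the barrier in electronic energy above the reactant at its lowest located minimum at ωB97M-V/def2-TZVP//B3LYP-D3(BJ)/def2-SVP in the gas phase proved 0.9 kcal/mol too low, which counts as a hit.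

Next, the bonds around the moving hydrogen. Take the bond that H9 has to leave: the reactant has H9-C9 measuring 1.10 Å at the reactant end of the path. The optimised saddle point has H9-C9 measuring 1.23 Å at the transition state. The forecast of 1.34 Å for H9-C9 proved 0.11 Å too long.

On the receiving side, the sulfide has H9-C2 measuring 1.10 Å at the product end of the path. The saddle point has H9-C2 measuring 1.66 Å at the transition state. The forecast of 1.42 Å for H9-C2 proved 0.24 Å too short.

The sulfur bond comes with C1-S8 measuring 1.93 Å at the reactant end of the path and C1-S8 measuring 2.46 Å at the transition state.

A note on terms: by bond order is meant the Wiberg bond order in the IAO basis, by charge the IAO charge, at B3LYP-D3(BJ)/def2-SVP. On sulfur the calculation has a charge of 0.73 e on S8 at the reactant end of the path and a charge of 0.39 e on S8 at the transition state. For H9 the pair is a charge of 0.14 e on H9 at the reactant end of the path and a charge of 0.14 e on H9 at the transition state.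

The saddle point itself has an H9-C2 bond order of 0.27, an H9-C9 bond order of 0.66 and a C1-S8 bond order of 0.35. The carbon pair of the alkene stands at a C9-C1 bond order of 1.27.

Then the motion along the imaginary mode. Of the stretching of the three forming and breaking bonds in the imaginary mode, H9-C2 makes up 72%. Of the stretching of the three forming and breaking bonds in the imaginary mode, C1-S8 makes up 5%.

Last, the position of the saddle point on the path. H9-C2 has covered 28% of the way to its product bond order at the transition state, and H9-C9 has covered 30% of the way to its product bond order. C1-S8 has covered 53% of the way to its product bond order. The three forming and breaking bonds have made 37% of their change in bond order on average, with a synchronicity of 0.79 at the transition state. The blind forecast that the transition state would be central does not hold: this is an early transition state.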